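The bonds to make and break are read by atom label from `CO[C:5](=[O:8])[CH-:1][N+:3]#[C:6]CC(C)C>>CO[c:5]1[o:8][c:6](CC(C)C)[n:3][cH:1]1`: C6-O8 has to be made, and no bond has to be broken. The step drawn here, read from left to right, is a ring closure of a C-acyl nitrile ylide to an oxazole. The reactant `CO[C:5](=[O:8])[CH-:1][N+:3]#[C:6]CC(C)C` is an open-chain methyl ester, with C5 as its carbonyl carbon and O8 as its carbonyl oxygen. C5 also carries the methoxy group of the ester. C1 bears one hydrogen and a formal negative charge. N3 bears a formal positive charge and is joined to C6 by a triple bond. C6 carries an isobutyl group. The product `CO[c:5]1[cH:1][n:3][c:6](CC(C)C)[o:8]1` is an uncharged oxazole, drawn as a five-membered ring with one oxygen and one nitrogen among its atoms. The new bond C6-O8 closes that ring, with O8 now standing between C5 and C6. Reading the ring of the product with alternating single and double bonds, C5-O8 drops to a single bond and C1-C5 rises to a double bond. C6-N3 drops from a triple bond to a double bond. The formal charges on C1 and N3 are gone on the product side. Reactant and product are isomers. Both reaction energies are differences between the reactant and the product, each at its lowest located minimum, product side less reactant side; the geometries, the harmonic frequencies and the energies all come from one level, B3LYP-D3(BJ)/def2-SVP in the gas phase; in this class one molecule becomes another. This step's reaction energy is -19.2 kcal/mol in electronic energy and -17.4 kcal/mol with zero-point energy: a correction of +1.8 kcal/mol. Every vibration keeps some energy even at absolute zero, its zero-point energy, and the correction is the change of that energy; as many molecules leave as entered, and what changes is how stiff the vibrations are. Whatever the class, over 17,607 computed steps in which one molecule becomes another, the largest with 26 non-hydrogen atoms, the median of the corrections is 0.0 kcal/mol and four in five fall between -0.9 kcal/mol and +1.9 kcal/mol; a step of an unknown class can go by the rule by the count of molecules: its electronic reaction energy alone, with a margin of 1.9 kcal/mol. +2.2 kcal/mol is the median correction of 54 counted steps of this one class; four in five of them lie from +1.8 kcal/mol to +2.5 kcal/mol; this step's own correction lies at the lower end of that range. The class's own rule puts the reaction energy with zero-point energy of a further step of the class at its electronic reaction energy plus 2.2 kcal/mol, margin 0.4 kcal/mol, and at least four in five of the counted corrections lie that near the median; both margins are on the correction between the two kinds of energy, neither on the level's own error. This step by the count of molecules: -19.2 kcal/mol unchanged, against -17.4 kcal/mol from the calculation, a gap of 1.8 kcal/mol, inside the count's margin of 1.9 kcal/mol. The class's rule, worked likewise: -19.2 kcal/mol plus 2.2 kcal/mol gives -17.0 kcal/mol, and that lies 0.4 kcal/mol from the computed -17.4 kcal/mol, inside the class's margin of 0.4 kcal/mol; on this step the class's rule is the closer of the two. With the geometries unchanged, a better level, ωB97M-V/def2-TZVP, gives this step an electronic reaction energy of -27.3 kcal/mol.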